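Student: What exactly happens to the atoms of this molecule when it comes apart into two?

Tutor: Start from the groups in the drawing, `C[C@:3]1(c2ccccc2Cl)[CH2:9][C:1](=O)[O:7]1>>C[C:3](c1ccccc1Cl)=[CH2:9].O=[C:1]=[O:7]`: C3 carries a methyl group and an ortho-chlorophenyl ring, C9 is a methylene carbon, and C1 is a carbonyl carbon.

The step drawn here, read from left to right, is a loss of carbon dioxide from a beta-lactone ([2+2] cycloreversion to an alkene).

The molecule on the left is one species, and it holds a four-membered ring of three carbons and one oxygen. The right-hand side has two molecules: an alkene with a methylene end and an ortho-chlorophenyl ring on its inner carbon, and carbon dioxide. C3 is drawn as a stereocentre, and the alkene has none. Two ring bonds break. C9-C1 is lost between the methylene carbon and the carbonyl carbon, and C3-O7 is lost between the ring oxygen and the carbon bearing the aryl ring. No atoms that were apart in the ring become bonded on the product side: the new double bonds lie between atoms already joined. C9-C3 rises to a double bond in the alkene. O7-C1 rises to a double bond in carbon dioxide, where C1 ends up bonded to two oxygens.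

Both reaction energies are differences between the separate, relaxed molecules of the two sides, product side less reactant side; in this class one molecule becomes two; the geometries, the harmonic frequencies and the energies all come from one level, B3LYP-D3(BJ)/def2-SVP in the gas phase. The correction of this step is -2.9 kcal/mol: its reaction energy is -5.7 kcal/mol in electronic energy and -8.6 kcal/mol with zero-point energy. Splitting one molecule into two turns some vibrations into free motion; each vibration holds zero-point energy even at absolute zero, and the product side carries less of that energy. Whatever the class, over 8,144 computed steps in which one molecule becomes two, the largest with 24 non-hydrogen atoms, the corrections centre on a median of -3.8 kcal/mol, with four in five between -5.0 kcal/mol and -2.4 kcal/mol; for any such step of a class not counted here: take 3.8 kcal/mol off its electronic reaction energy; margin 1.4 kcal/mol. Within the class, over 172 counted steps, the correction has its median at -2.6 kcal/mol; -3.2 kcal/mol to -2.3 kcal/mol holds four of five; the step told here stands inside that range. The reaction energy with zero-point energy of a further step of this class is estimated by its electronic reaction energy less 2.6 kcal/mol, the margin being 0.6 kcal/mol, as far as that range reaches from the median; the margins told here describe the correction's spread, not the reaction energy's accuracy. For this step the coarser estimate is -9.5 kcal/mol, the computed value -8.6 kcal/mol: 0.9 kcal/mol away, inside the coarser rule's margin of 1.4 kcal/mol. With the class known, -5.7 kcal/mol less 2.6 kcal/mol comes to -8.3 kcal/mol, which leaves 0.3 kcal/mol to the computed -8.6 kcal/mol, inside the class's margin of 0.6 kcal/mol; of the two the class's rule lands nearer.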